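Start with what flanks the bond between the two aromatic rings of this molecule: `c1[c:3]([Cl:10])[c:9]([cH:2]cc1Cl)-[c:1]1[c:12]([C@H:6]([c:5]2ccccc2)N2C=CNC2)cn(C)[cH:4]1`. Next to the axis, C2 bears a hydrogen, C3 bears a chlorine, C4 bears a hydrogen and C12 bears a branched alkyl carbon. That carbon on C12 is C6, which holds H6, a benzene ring and a second five-membered ring with two nitrogens. The moving part is the benzene ring with two chlorines, which turns on C9-C1 against the five-membered ring with the methyl on nitrogen. What happens here is a biaryl-type turn through the plane. Going through the plane brings C3 past C4 and C2 past C12. Behind both energies and geometries stands a neural network potential named OrbMol v2.

The forecaster, with only the drawing and the motion to go on, reasoned that the ring began well out of the plane of its neighbour, since the branched carbon on C12 and the chlorine on C3 crowded any near-flat arrangement, while some remaining conjugation and the wide outer angles of the five-membered ring held it short of a right angle. It judged this passage the kinder of the two possible, as the chlorine met only H4 and H2 met the branched carbon, which left two separate contacts but kept the two large groups apart. A comparable biphenyl built from two six-membered rings struck it as a costly case, and it reasoned that the five-membered ring splayed its substituents outward and removed much of that cost. It also counted on relief from wider angles at C9 and C1, a stretched bond between the rings and a chlorine bent away. The branched carbon, it thought, could turn H6 toward the passing ring and swing its two rings aside, and conjugation regained near the flat form offset a little more. On those grounds it settled on a barrier well below that of the biphenyl.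

Here is what the calculation found. The twist about C9-C1 is about 60° in the first minimum, 2° in the transition state and about 60° in the second minimum. For the twist at the start the guess was 65°, about 5° too wide. The potential was fitted to ωB97M-V with def2-TZVPD. The torsion angle C3-C9-C1-C12 is -177° at the saddle. Now look at the two edges of the bond at the top of the passage. At the saddle point, where C3 meets C4, Cl10···H4 is down to 2.40 Å. On the edge where C2 faces C12, the closest contact at the transition state is H2···H6 at 1.94 Å. At the transition state the angle C3-C9-C1 comes to 126°; it is 123° in the first minimum and 123° in the second minimum. C9-C1 keeps the value 1.48 Å from start to end. A turn about C12-C6 comes with the motion, and the dihedral angle C1-C12-C6-C5 is -69° in the transition structure.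

Numbers mean gas-phase electronic energy, counted from the first minimum, save where noted. The passage costs a 7.5 kcal/mol barrier in electronic energy. One initial conformer lies behind the barrier. On the barrier in electronic energy the forecaster named 10.0 kcal/mol, which is 2.5 kcal/mol too high. The same passage carries a barrier of 8.4 kcal/mol in free energy at 298 K, low modes after Grimme. The second minimum then faces 5.2 kcal/mol in electronic energy for the reverse step. The end lies 2.3 kcal/mol above the start in electronic energy. In free energy at 298 K the end lies at 1.7 kcal/mol against the start. Only this passage was computed, not the one that brings C3 past C12.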